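`O=[C:1]=[CH:8]F.O=[C:2]=[CH:3]Br`

What can be read off the drawings before anyone trusts a number? Two ketenes join head to tail. One partner is the same in both reactions, `O=[C:1]=[CH:8]F`, with fluorine on C8 beside its carbonyl carbon C1. The other partner has its carbonyl carbon C2 beside C3, and C3 bears the group that varies: bromine in `O=[C:2]=[CH:3]Br`, a trifluoromethyl group in `O=[C:2]=[CH:3]C(F)(F)F`. The new bonds are C8-C2 and C1-C3. The varied group therefore stands on an atom that gains a bond, and its neighbour C2 gains one as well. The drawn product, `O=C1[C@H](F)C(=O)[C@@H]1C(F)(F)F`, is a four-membered ring with two carbonyl groups.

What might one expect from these structures alone? The forecaster reasoned that bromine would activate C2 and that its lone pairs would feed some density back to C3. The forecaster reasoned that the trifluoromethyl group would drain C3, with no lone pairs to return density. That group should also take up more space than a single bromine atom. The forecaster expected the bromo pairing to have the lower barrier, and it also guessed the size of the gap.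

What follows is electronic energy at ωB97M-V/def2-TZVP on geometries from B3LYP-D3(BJ)/def2-SVP in the gas phase wherever nothing else is named, with each barrier counted from the separated molecules. Taking the order of the two members, the blind forecast that the bromo member would have the lower barrier holds: the barrier in electronic energy above the separated molecules at ωB97M-V/def2-TZVP//B3LYP-D3(BJ)/def2-SVP in the gas phase for the bromo member, 11.4 kcal/mol, is lower than that for the trifluoromethyl member, 14.1 kcal/mol. The blind forecast of 2.5 kcal/mol for the gap by which the bromo member would lie below the other, both barriers taken in electronic energy above the separated molecules at ωB97M-V/def2-TZVP//B3LYP-D3(BJ)/def2-SVP in the gas phase, came out 0.2 kcal/mol too small, which counts as a hit. In the calculation, the barrier in electronic energy above the separated molecules at ωB97M-V/def2-TZVP//B3LYP-D3(BJ)/def2-SVP in the gas phase of the trifluoromethyl member lies 2.7 kcal/mol above that of the bromo member.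

A gap in energy names no place in the structures, and the sceptic has to look at each saddle point. By bond order is meant the Wiberg bond order in the IAO basis, by charge the IAO charge, at B3LYP-D3(BJ)/def2-SVP. What does the group do to the new bond at its own carbon, and to the charges on C3 and C2? The two members are about the same in the C1-C3 distance, the charge on C3 and the charge on C2, all at the transition state. That leaves the other new bond, C8-C2. C8-C2 at the transition state of the bromo member, 1.93 Å, is longer than that bond at the transition state of the trifluoromethyl member, 1.82 Å. How do the two new bonds stand within each member? C8-C2 is further along than C1-C3 at the transition state of the bromo member. Likewise, at the transition state of the trifluoromethyl member, C1-C3 is less advanced than C8-C2. And where on the path do these saddle points lie? The transition state is early in both members.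

What sits on the two remaining reacting carbons? The bromo member shows 0.03 e on C8 at the transition state of the bromo member and 0.47 e on C1. The trifluoromethyl member shows 0.05 e on C8 at the transition state of the trifluoromethyl member and 0.49 e on C1.

Where does the step end? In the computed energies, the reaction energy in electronic energy between the separate, relaxed molecules of the two sides at ωB97M-V/def2-TZVP//B3LYP-D3(BJ)/def2-SVP in the gas phase for the bromo member, -37.1 kcal/mol, is lower than that for the trifluoromethyl member, -31.9 kcal/mol. One check on the barriers themselves remains: the barrier in electronic energy above the separated molecules at B3LYP-D3(BJ)/def2-SVP in the gas phase for the bromo member, 7.0 kcal/mol, is lower than that for the trifluoromethyl member, 9.9 kcal/mol.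

Does the C8-C2 distance at the transition state go along with the barrier in this pair?

In this pair the lower barrier in electronic energy above the separated molecules at ωB97M-V/def2-TZVP//B3LYP-D3(BJ)/def2-SVP in the gas phase goes with the longer C8-C2 distance at the transition state.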